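Notes to self on this step: `CCC/[C:5](C)=[S+:4]/[O-:7].COC(=O)C[C:9]#[CH:2]>>CCC[C@:5]1(C)[S:4][O:7][C:9](CC(=O)OC)=[CH:2]1`.

On seeing these structures the forecaster thought that C5, S4 and O7 would act as a three-atom dipole, with the alkyne as the two-atom partner. As drawn, from left to right, this step is a 1,3-dipolar cycloaddition of a sulfine (a thiocarbonyl oxide) to an alkyne. Partner A is `CCC/[C:5](C)=[S+:4]/[O-:7]`, which bears S4, C5 and O7, and partner B is `[CH:2]#[C:9]CC(=O)OC`, which bears C2 and C9.

Reading the drawing first. S4 carries the formal positive charge and O7 the formal negative charge. C5 carries a propyl group and a methyl group. The alkyne has C2 at its terminal end and C9 at its internal end, and a methylene links C9 to the ester group. Two bonds have to form, C5-C2 and O7-C9, and they close a five-membered ring of C5, S4, O7, C9 and C2. C5-S4 drops to a single bond, and the triple bond between C2 and C9 is drawn double in the product. S4 and O7 stay bonded to each other in that ring, and C5 becomes a stereocentre.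

The forecaster reasoned that C5 would be the electrophilic end of the dipole and that the negatively charged O7 would be the nucleophilic end. The forecaster judged that the terminal carbon C2 would be the more nucleophilic alkyne site. It was expected that the ester group would hardly perturb the triple bond. From that the forecaster inferred a somewhat unequal pair of forming bonds, with C5-C2 expected to be the shorter of the two at the saddle point. For the barrier, the forecaster judged the dipole to be not strongly stabilized and the alkyne to be essentially unactivated. The quaternary centre forming at C5 was expected to cost conformational freedom. The forecaster reasoned that the barrier from the reactant complex would reflect mostly the bonding reorganization. The forecaster pictured both forming bonds beyond their final lengths yet clearly interacting, and it concluded that the transition state would sit in the middle of the path.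

Now the saddle point itself. The optimised structure has a single imaginary frequency of 441i cm-1, and the reacting atoms form a ring of five atoms there. Along the path the bonds change in one stage.

Start with the new carbon-carbon contact: the optimised geometry shows C5-C2 measuring 2.13 Å at the transition state. The forecast of 2.20 Å for C5-C2 is 0.07 Å longer than the calculated value and counts as a hit. The contact at the oxygen end of the ring stands at O7-C9 measuring 2.24 Å. The forecast of 2.35 Å for O7-C9 is 0.11 Å longer than the calculated value and counts as a hit. For reference, the closed ring has C5-C2 measuring 1.51 Å at the product end of the path and O7-C9 measuring 1.36 Å.

Energies next: the level is ωB97M-V/def2-TZVP//B3LYP-D3(BJ)/def2-SVP in the gas phase and the energies are given in free energy (low modes after Grimme, 1 atm), unless something else is named; a barrier is counted from the complex of the two partners. On the orbital side, the gap from the HOMO of partner A to the LUMO of partner B at B3LYP-D3(BJ)/def2-SVP, 6.4 eV, is larger than the gap from the HOMO of partner B to the LUMO of partner A at B3LYP-D3(BJ)/def2-SVP, 5.7 eV. Take distortion: the electronic distortion energy of partner A at B3LYP-D3(BJ)/def2-SVP in the gas phase, 18.9 kcal/mol, is larger than that of partner B, 10.1 kcal/mol. Against that stands an electronic interaction energy of -17.2 kcal/mol between the two distorted partners at the transition state at B3LYP-D3(BJ)/def2-SVP in the gas phase. Then comes an 11.7 kcal/mol barrier in electronic energy above the separated molecules at B3LYP-D3(BJ)/def2-SVP in the gas phase. Last of the barriers comes a 30.6 kcal/mol barrier in free energy (low modes after Grimme, 1 atm) above the complex of the two partners at ωB97M-V/def2-TZVP//B3LYP-D3(BJ)/def2-SVP in the gas phase. The blind forecast of 22.0 kcal/mol for the barrier in free energy (low modes after Grimme, 1 atm) above the complex of the two partners at ωB97M-V/def2-TZVP//B3LYP-D3(BJ)/def2-SVP in the gas phase lies 8.6 kcal/mol under the calculated value. Over the whole step the calculation arrives at a reaction energy in free energy (low modes after Grimme, 1 atm) between the minima at the two ends of the path at ωB97M-V/def2-TZVP//B3LYP-D3(BJ)/def2-SVP in the gas phase that comes to -37.2 kcal/mol.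

How far have the bonds come at the saddle point? The bond orders are of Wiberg's kind, in the IAO basis and the charges are IAO charges, at B3LYP-D3(BJ)/def2-SVP. The bond order of C5-C2 at the transition state, 0.38, is larger than that of O7-C9, 0.26. Within the partners the saddle point shows a bond order of 1.26 for C5-S4 at the transition state, a bond order of 2.46 for C2-C9 and a bond order of 1.13 for S4-O7. As for charge, partner A has taken up 0.05 e of charge at the transition state, and partner B has given up 0.05 e of charge at the transition state. In terms of progress, C5-C2 has made 38% of its change in bond order at the transition state, and O7-C9 has made 25% of its change in bond order. On average the two forming bonds stand at 31% of their change in bond order. On the position of the saddle point along the path, the blind forecast that the transition state would be central does not hold: the saddle point is early.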